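`Cl[C:3]#[N+:2][N-:1]c1ccccc1.FC(F)(F)[N:6]=[CH2:5]`

The ring in which the bonds change has five atoms, N1, N2 and C3 from one molecule and N6 and C5 from the other: `Cl[C:3]#[N+:2][N-:1]c1ccccc1.FC(F)(F)[N:6]=[CH2:5]>>FC(F)(F)[N:6]1[C:3](Cl)=[N:2][N:1](c2ccccc2)[CH2:5]1`. The step drawn here, read from left to right, is a 1,3-dipolar cycloaddition of a nitrile imine to an imine.

One reactant, `Cl[C:3]#[N+:2][N-:1]c1ccccc1`, is an open chain of C3, N2 and N1. C3 carries a chlorine atom and is joined to N2 by a triple bond. N2 bears a formal positive charge and N1 a formal negative charge, and a phenyl group stands on N1. The other reactant, `[CH2:5]=[N:6]C(F)(F)F`, holds a double bond between N6 and C5. C5 is a methylene end with two hydrogens, and a trifluoromethyl group stands on N6. The product, `FC(F)(F)[N:6]1[CH2:5][N:1](c2ccccc2)[N:2]=[C:3]1Cl`, is one neutral molecule with a five-membered ring. Two bonds form: C3-N6 joins the chlorine-bearing carbon to the imine nitrogen, and N1-C5 joins the phenyl-bearing nitrogen to the methylene carbon. Each new bond links one end of the three-atom chain to one atom of the double bond. C3-N2, a triple bond in the reactant, is a double bond in the product, and N6-C5 drops to a single bond. No pair of atoms bonded in the reactants stands apart in the product. The formal charges on N2 and N1 are gone on the product side.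

Geometries, harmonic frequencies and energies are all computed at B3LYP-D3(BJ)/def2-SVP in the gas phase; both reaction energies are differences between the separate, relaxed molecules of the two sides, product side less reactant side; in this class two molecules become one. This step has an electronic reaction energy of -63.8 kcal/mol; with zero-point energy it stands at -59.5 kcal/mol: a correction of +4.3 kcal/mol. The correction is a change in zero-point energy, the energy that every vibration keeps even at absolute zero: where two molecules join, part of their translation and rotation turns into new vibrations, which add to the product side's zero-point energy. Across all classes, over 22,029 computed steps in which two molecules become one (none larger than 28 non-hydrogen atoms), the median correction is +4.5 kcal/mol, four in five from +3.4 kcal/mol to +5.6 kcal/mol; for a step whose class is not counted, that gives: electronic reaction energy plus 4.5 kcal/mol, margin 1.1 kcal/mol. That count is mostly of cycloadditions, though, and a whole class of any kind can lie outside its margin. Set apart as this class, 49 counted steps show a median correction of +5.3 kcal/mol, with +4.6 kcal/mol to +6.3 kcal/mol for four in five; the step told here stands under that range. The class's rule gives a further step's reaction energy with zero-point energy as its electronic reaction energy plus 5.3 kcal/mol, give or take 1.0 kcal/mol, that range's farthest reach from its median; the margins told here describe the correction's spread, not the reaction energy's accuracy. Here the rule by the count of molecules yields -59.3 kcal/mol and the calculation -59.5 kcal/mol: a gap of 0.2 kcal/mol, inside that rule's margin of 1.1 kcal/mol. By the class's rule the estimate is -63.8 kcal/mol plus 5.3 kcal/mol, or -58.5 kcal/mol: a gap of 1.0 kcal/mol to the computed -59.5 kcal/mol, inside that rule's margin of 1.0 kcal/mol; the nearer estimate is the coarser one; a step beyond the end of the class's range that lies nearer the median can still lie inside the class's margin, which is that range's longer side.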